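`c1ccc([C:10]2=[CH:9][C:6](=[O:3])[C:1](=[O:8])[O:5]2)c(C2OCCO2)c1>>c1ccc([C:10]([CH:9]=[C:6]=[O:3])=[O:5])c(C2OCCO2)c1.[C-:1]#[O+:8]`

`N#Cc1cccc(-c2ccccc2[C:10]2=[CH:9][C:6](=[O:3])[C:1](=[O:8])[O:5]2)c1>>N#Cc1cccc(-c2ccccc2[C:10]([CH:9]=[C:6]=[O:3])=[O:5])c1.[C-:1]#[O+:8]`

As drawn, from left to right, either reaction is a loss of carbon monoxide from a furan-2,3-dione to an alpha-oxoketene.

The 1,3-dioxolan-2-yl member and the 3-cyanophenyl member share the same reacting ring with the same labels. That ring has five atoms: O5, C1, C6, C9 and C10. C1 bears O8 and C6 bears O3, which places two carbonyl groups side by side, and C1 is also bonded to the ring oxygen O5. C9 carries a hydrogen and is doubly bonded to C10, and C10 carries a benzene ring. In the same step, O5-C1 and C1-C6 break, and this takes C1 with O8 out of the ring. O5-C10 rises to a double bond, C6-C9 rises to a double bond, C1-O8 rises to a triple bond, and C9-C10 drops to a single bond.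

The one group that is changed stands on the benzene ring, on the carbon next to the one bonded to C10. In the 1,3-dioxolan-2-yl member it is a saturated five-membered ring with two oxygen atoms, attached through the carbon between them. In the 3-cyanophenyl member it is a second benzene ring, joined directly, with a cyano group meta to that joining bond. The group thus stands on neither a reacting atom nor a neighbour of one: two carbons of the benzene ring lie between it and C10.

Each member gives two products. One is carbon monoxide, made up of C1 and O8. The other is an open chain in which C10 is a ketone carbon doubly bonded to O5, and C9 links it to the ketene carbon C6, which carries O3.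

Each structure is the one optimised at B3LYP-D3(BJ)/def2-SVP, whatever the level of its energy; all barriers here are electronic energies in the gas phase; gaps of 1.0 kcal/mol or less are left uncalled; either member's barrier starts from the reactant at its lowest located minimum.

The 1,3-dioxolan-2-yl member comes to a barrier of 30.6 kcal/mol at M06-2X/def2-TZVP, the 3-cyanophenyl member to one of 29.2 kcal/mol; between the two lies a gap of 1.4 kcal/mol, the 3-cyanophenyl member being the lower.

At ωB97M-V/def2-TZVP one finds a barrier of 29.1 kcal/mol for the 1,3-dioxolan-2-yl member and of 27.9 kcal/mol for the 3-cyanophenyl member: the 3-cyanophenyl member has the lower one, by 1.2 kcal/mol.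

The change from M06-2X/def2-TZVP to ωB97M-V/def2-TZVP moves the 1,3-dioxolan-2-yl member's barrier by -1.5 kcal/mol and the 3-cyanophenyl member's by -1.3 kcal/mol; taken as the 3-cyanophenyl member's barrier less the 1,3-dioxolan-2-yl member's, the gap is -1.4 kcal/mol at M06-2X/def2-TZVP and -1.2 kcal/mol at ωB97M-V/def2-TZVP, a move of 0.2 kcal/mol.

Taking the counted pairs of the class together, 345 pairs of 238 reactions, a single barrier moves by a median of 1.2 kcal/mol, the gap of a pair by a median of 0.2 kcal/mol, signs left aside; eight of ten gaps keep within 0.6 kcal/mol; the order that is called at M06-2X/def2-TZVP, in 196 pairs, stands at ωB97M-V/def2-TZVP in 186, is turned round in none and is too close to call in 10; the count holds this pair too.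

If a further pair of this class is in question, what the gap is at M06-2X/def2-TZVP serves as the estimate at ωB97M-V/def2-TZVP, and 0.6 kcal/mol is what eight of ten keep within; the barriers themselves move at least twice as far: 1.2 kcal/mol in the median against 0.2 kcal/mol; what is counted is how the change of level carries through a pair, not the error of either level.

For this pair the gap's move is 0.2 kcal/mol: within the 0.6 kcal/mol of eight in ten; and the order stands: the lower barrier is the 3-cyanophenyl member's at M06-2X/def2-TZVP and at ωB97M-V/def2-TZVP.

How often such an estimate holds was counted on some computed cases of the class; for further cases it may hold less often.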